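Ethyl member: `CCC(CC)[S@@H+:4][SiH2-:9]>>CCC(CC)[S:4][SiH3:9]`. 2-fluorophenyl member: `Fc1ccccc1C(c1ccccc1F)[S@@H+:4][SiH2-:9]>>Fc1ccccc1C(c1ccccc1F)[S:4][SiH3:9]`.

The pair shown is made of two reactions of a single class: each time, from left to right as drawn, a shift of a hydrogen from sulfur to silicon in the Lewis adduct of a silylene with a single thiol molecule, the second half of the insertion into the S-H bond, computed in the gas phase.

The single change between the two structures: the two ethyl groups of the ethyl member are two 2-fluorophenyl groups in the 2-fluorophenyl member. In each member the pair of groups sits on one carbon, which also bears one hydrogen and is bonded to S4. That places the changed groups next to the carbon on S4, two bonds from S4 and three from Si9, on the left-hand side and on the right-hand side alike. Neither kind of group holds an atom whose bonds change. In each ring of the 2-fluorophenyl member, the fluorine stands on the carbon adjacent to the ring carbon joined to that central carbon.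

Left-hand side, both members: S4 carries that carbon, H4 and Si9 and has a formal positive charge; Si9 carries S4 and two hydrogens and has a formal negative charge. Right-hand side, both members: S4 carries that carbon and Si9, Si9 carries S4 and three hydrogens, the former H4 among them, and neither atom has a formal charge. New on the right: the Si9-H4 bond forms. Gone from the left: the S4-H4 bond breaks.

For both members the reaction energy is taken between the reactant and the product, each at its lowest located minimum, right-hand side less left-hand side; neither the kind of energy nor the medium changes: each number is an electronic reaction energy in the gas phase; lower means further towards the negative; at 1.0 kcal/mol or less apart, two reaction energies are too close to call; at neither level is a structure relaxed again: reactants and products stand as optimised at B3LYP-D3(BJ)/def2-SVP.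

The reaction energies at B3LYP-D3(BJ)/def2-SVP are -42.8 kcal/mol (the ethyl member) and -42.7 kcal/mol (the 2-fluorophenyl member); with a difference of 0.1 kcal/mol no lower member is named.

Taken at ωB97M-V/def2-TZVP, the reaction energy is -43.5 kcal/mol in the ethyl member's case and -44.9 kcal/mol in the 2-fluorophenyl member's; the 2-fluorophenyl member's reaction energy is the lower of the two, by 1.4 kcal/mol.

The difference, the 2-fluorophenyl member's reaction energy less the ethyl member's, is what a formal exchange would cost or give: the 2-fluorophenyl member's reaction forwards together with the ethyl member's backwards.

On going from B3LYP-D3(BJ)/def2-SVP to ωB97M-V/def2-TZVP the reaction energy of the ethyl member shifts by -0.7 kcal/mol, the one of the 2-fluorophenyl member by -2.2 kcal/mol; the difference was +0.1 kcal/mol and becomes -1.4 kcal/mol: a change of 1.5 kcal/mol.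

Within the class (123 counted pairs from 117 reactions), by size, reaction energies shift by 1.4 kcal/mol in the median and differences change by 0.4 kcal/mol; eight in ten differences change by no more than 0.7 kcal/mol; 60 pairs can be ranked at B3LYP-D3(BJ)/def2-SVP, and at ωB97M-V/def2-TZVP the ranking is unchanged in 49, reversed in none and lost, as too close, in 11; this pair was itself counted for the class.

Looking ahead to the next pair of this class, take the difference as it stands at B3LYP-D3(BJ)/def2-SVP and use that value at ωB97M-V/def2-TZVP: eight pairs out of ten stay within 0.7 kcal/mol; the ranking is kept in 49 of 60 ranked pairs; one reaction energy alone shifts by 1.4 kcal/mol in the median, at least double the 0.4 kcal/mol of a difference; what is measured is the change of level, not the error of either level.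

This pair: a change of 1.5 kcal/mol in the difference, outside the 0.7 kcal/mol that covers eight pairs in ten; at B3LYP-D3(BJ)/def2-SVP no lower member can be named, while at ωB97M-V/def2-TZVP the 2-fluorophenyl member lies lower.

How often such an estimate holds was counted on some computed cases of the class; for further cases it may hold less often.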